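In `C[C:4]([CH3:8])=[C:1](C)[C:5](c1ccc(F)cc1)=[O:3]>>C[C:4](=[CH2:8])/[C:1](C)=[C:5](/c1ccc(F)cc1)[OH:3]` one bond has to be made, H8-O3, and one has to be broken, H8-C8. H8 starts on the methyl carbon C8, which hangs on C4 of the carbon-carbon double bond, and it ends on the carbonyl oxygen O3. C5 carries that oxygen and the fluorophenyl ring, and C1 joins C5 to C4. In the same step the bonds in between change as drawn: C8-C4 rises to a double bond, C4-C1 drops to a single bond, C1-C5 rises to a double bond, and C5-O3 drops to a single bond. The step drawn here, read from left to right, is a [1,5] sigmatropic shift of hydrogen from a methyl group, cis to the carbonyl group, to the oxygen of an enone or enal, giving a dienol.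

The search for the saddle point and for the minima on both sides was done at B3LYP-D3(BJ)/def2-SVP in gas phase. Each further level is a single-point energy on those geometries. How high does the hydrogen have to climb to get from C8 to O3? When I swap the level, how much does that answer change? And what does the step cost or pay between its two ends?

One convention covers what comes: energies are given in electronic energy at B3LYP-D3(BJ)/def2-SVP in the gas phase and a barrier is counted from the reactant at its lowest located minimum, unless something else is named. The step faces a barrier of 28.5 kcal/mol at B3LYP-D3(BJ)/def2-SVP in the gas phase, in electronic energy, above the reactant at its lowest located minimum. The first single point yields a barrier of 32.2 kcal/mol at M06-2X/def2-TZVP//B3LYP-D3(BJ)/def2-SVP in the gas phase, in electronic energy, above the reactant at its lowest located minimum. The second single point comes to a barrier of 32.7 kcal/mol at ωB97M-V/def2-TZVP//B3LYP-D3(BJ)/def2-SVP in the gas phase, in electronic energy, above the reactant at its lowest located minimum. The third gives a barrier of 31.1 kcal/mol at ωB97X-D/def2-SVP//B3LYP-D3(BJ)/def2-SVP in the gas phase, in electronic energy, above the reactant at its lowest located minimum.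

Now the two ends of the step, the starting ketone and the dienol. The geometry's own level has an 11.7 kcal/mol reaction energy at B3LYP-D3(BJ)/def2-SVP in the gas phase, in electronic energy, between the reactant and the product, each at its lowest located minimum. The first single point carries a 9.6 kcal/mol reaction energy at M06-2X/def2-TZVP//B3LYP-D3(BJ)/def2-SVP in the gas phase, in electronic energy, between the reactant and the product, each at its lowest located minimum. From the second comes an 11.4 kcal/mol reaction energy at ωB97M-V/def2-TZVP//B3LYP-D3(BJ)/def2-SVP in the gas phase, in electronic energy, between the reactant and the product, each at its lowest located minimum. The third has a 12.5 kcal/mol reaction energy at ωB97X-D/def2-SVP//B3LYP-D3(BJ)/def2-SVP in the gas phase, in electronic energy, between the reactant and the product, each at its lowest located minimum.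

Last, I set the barrier from each single point against the one from the geometry's own level, in the same order. Take the first single point again: in electronic energy in the gas phase, the change from B3LYP-D3(BJ)/def2-SVP to M06-2X/def2-TZVP//B3LYP-D3(BJ)/def2-SVP raises the barrier, counted from the reactant at its lowest located minimum, by 3.7 kcal/mol. For the second single point, in electronic energy in the gas phase, the change from B3LYP-D3(BJ)/def2-SVP to ωB97M-V/def2-TZVP//B3LYP-D3(BJ)/def2-SVP raises the barrier, counted from the reactant at its lowest located minimum, by 4.2 kcal/mol. And for the third, in electronic energy in the gas phase, the change from B3LYP-D3(BJ)/def2-SVP to ωB97X-D/def2-SVP//B3LYP-D3(BJ)/def2-SVP raises the barrier, counted from the reactant at its lowest located minimum, by 2.6 kcal/mol.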